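`C[C@@H:4]([O:7]O)[CH2:6][O:2]N`

The ring of four reacting atoms at the saddle point runs C4, O7, C6, O2 in the step `C[C@@H:4]([O:7]O)[CH2:6][O:2]N>>C[C@H:4]([O:2]N)[CH2:6][O:7]O`. Two carbon-oxygen bonds form and two carbon-oxygen bonds break: this pattern the step shares with the other members of its class, steps that start from one molecule, all from two public data sets, all recomputed at one level. For the class it counts which bonds change and which of them share an atom, nothing else in the molecule; no member has more than 9 non-hydrogen atoms. The reactant `C[C@H:4]([CH2:6][O:2]N)[O:7]O` is an open chain of three carbon atoms, and its two reacting carbons are neighbours. C4 is the middle carbon of that chain and a stereocentre: it bears a methyl group, one hydrogen and, through O7, a hydroperoxy group, whose outer oxygen carries a hydrogen. C6 is the methylene end of the chain and bears an aminooxy group through O2, an oxygen joined to a nitrogen with two hydrogens. The bonds lost are C4-O7 and C6-O2; the new bonds are C4-O2 and C6-O7, and each of these joins a carbon to the oxygen that was bonded to its neighbouring carbon. In the product `C[C@@H:4]([CH2:6][O:7]O)[O:2]N`, C4 bears the aminooxy group through O2 and C6 bears the hydroperoxy group through O7, and the drawing gives C4 the opposite handedness to the one it has in the reactant. One level throughout, B3LYP-D3(BJ)/def2-SVP, gas phase, geometries and harmonic frequencies included; in this class one molecule passes through the saddle point; each barrier is taken from the minimum at the reactant end of the path. The zero-point energy is the vibrational energy left at absolute zero; the saddle point's share less the starting point's is added to the electronic barrier. This step's barrier: 74.9 kcal/mol in electronic energy, 71.8 kcal/mol with zero-point energy; the correction is -3.1 kcal/mol. Four in five of 127 counted steps of the class show a correction from -4.2 kcal/mol to -2.8 kcal/mol, median -3.4 kcal/mol; this step's correction lies inside that range. Taking 3.4 kcal/mol off the electronic barrier of each of these steps gave the one with zero-point energy to within 0.8 kcal/mol in at least four cases in five: the margin to keep. Here: 71.5 kcal/mol with the median correction, 71.8 kcal/mol by the calculation: 0.3 kcal/mol apart, inside the margin. With the geometries unchanged, a better level, ωB97M-V/def2-TZVP, gives this step an electronic barrier of 82.7 kcal/mol.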